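A: Take `COC(=O)O[C:1](=[CH2:2])[CH2:9][S:4][C:7]#[N:3]>>COC(=O)O[C:1]([CH2:2][N:3]=[C:7]=[S:4])=[CH2:9]`. C1 bears the oxygen of the methyl carbonate group, and it is joined to two carbons, the methylene C2 by a double bond and the methylene C9 by a single bond. S4 sits on C9, and S4 carries the cyano group, C7 with N3 at its end.

B: Which bonds have to change, going by the drawing?

A: N3-C2 forms and S4-C9 breaks. C1-C2 drops to a single bond, C9-C1 rises to a double bond, N3-C7 drops to a double bond, and C7-S4 rises to a double bond. The reacting atoms form a ring of six atoms at the transition state.

A: The step drawn here, read from left to right, is a [3,3]-sigmatropic rearrangement of an allylic cyanate or thiocyanate to an isocyanate or isothiocyanate.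

B: What would one expect from the structures alone?

A: The forecaster expected a single stage through one transition state, with no intermediate. It reasoned that S4-C9 would be long and weak, and that its breaking would run ahead of the forming N3-C2. The forecaster judged that the transition state would lie midway between reactant and product.

B: And the height of the barrier?

A: The forecaster reasoned that the oxygen on C1 would donate lone-pair density and lower the barrier a little. It put a figure on the barrier from that reasoning.

B: Which atoms do we watch along the path?

A: N3, C2, S4 and C9. Here the level is B3LYP-D3(BJ)/def2-SVP in the gas phase, energies are told in electronic energy and a barrier is measured from the minimum at the reactant end of the path, save where something else is named. The charges are IAO charges and the bond orders are of Wiberg's kind, in the IAO basis. With an eye on N3 and S4, 1% into the stretch of the path in which the bonds change, the electronic energy at B3LYP-D3(BJ)/def2-SVP in the gas phase stands at 6.9 kcal/mol above the minimum at the reactant end of the path; N3-C2 is 2.79 Å long (bond order 0.02), S4-C9 is 1.94 Å long (0.87).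

B: Where does the transition state lie?

A: The transition state comes at 50% of the stretch of the path in which the bonds change.

B: How high is it?

A: With a second functional the calculation gives a barrier of 29.4 kcal/mol above the minimum at the reactant end of the path, in electronic energy at ωB97M-V/def2-TZVP//B3LYP-D3(BJ)/def2-SVP in the gas phase. For the path itself it gives a barrier of 20.9 kcal/mol above the minimum at the reactant end of the path, in electronic energy at B3LYP-D3(BJ)/def2-SVP in the gas phase. The blind forecast of 25.0 kcal/mol for the barrier in electronic energy above the minimum at the reactant end of the path at B3LYP-D3(BJ)/def2-SVP in the gas phase was 4.1 kcal/mol too high.

B: Do the two bonds change together or one after the other?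

A: The blind forecast that S4-C9 would change before N3-C2 along the path holds: along the path N3-C2 lags behind S4-C9. S4-C9 has made half of its change by 40% of the stretch of the path in which the bonds change, and N3-C2 has made half of its change by 61% of that stretch.

B: And the place of the transition state, judged by bond order?

A: The blind forecast that the transition state would be central holds: at the transition state the two forming and breaking bonds stand, on average, at 48% of their change in bond order; under 40% counts as early and over 60% as late, so it is central; the per cent of the stretch measures something else, the place on the way.

B: How many stages does the path have?

A: The blind forecast that the path would run in one stage holds: the path has a single stage.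

B: What do N3 and S4 look like further along?

A: Now C2 and C9 again: 75% into the stretch of the path in which the bonds change, the electronic energy at B3LYP-D3(BJ)/def2-SVP in the gas phase stands at 11.7 kcal/mol above the minimum at the reactant end of the path; N3-C2 is 1.68 Å long (bond order 0.75), S4-C9 is 2.77 Å long (0.10).

B: And from there?

A: The path goes on beyond the point at 75% of that stretch: the energy there is still 23.1 kcal/mol above the minimum at the product end of the path. The step has a -11.4 kcal/mol reaction energy between the minima at the two ends of the path, in electronic energy at B3LYP-D3(BJ)/def2-SVP in the gas phase. B3LYP-D3(BJ)/def2-SVP puts this step's reaction energy too low: on the same geometries ωB97M-V/def2-TZVP gives -3.4 kcal/mol.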